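Which groups sit on or next to the reacting atoms in `c1cc([N+:10](=[CH2:7])[CH-:8][C:4]2=[C:6]([CH3:1])CCC2)co1>>c1cc([N:10]([CH3:7])/[CH:8]=[C:4]2/CCC[C:6]2=[CH2:1])co1`? As drawn, from left to right, this step is a [1,6] shift of hydrogen from a methyl group, cis to the dipole on the far carbon of the vinyl group, to the methylene end of a vinyl azomethine ylide, giving an N-methyl-1-aminodiene. Start at the methyl group: C1 carries H1 and is bonded to C6, and C6 is doubly bonded to C4 inside a five-membered carbon ring. What does C4 bear outside that ring? It bears C8, a carbon with one hydrogen and the formal negative charge, and C8 is bonded to N10. N10 has the formal positive charge, a furan ring as a substituent and a double bond to C7, the methylene end of the ylide. Which bonds change? H1-C1 breaks and H1-C7 forms. C1-C6 rises to a double bond, C6-C4 drops to a single bond, C4-C8 rises to a double bond, and N10-C7 drops to a single bond. What is new in the product `[CH2:1]=[C:6]1CCC/[C:4]1=[CH:8]/[N:10]([CH3:7])c1ccoc1`? The ring now bears two exocyclic double bonds, and the neutral nitrogen N10 bears a methyl group, C7.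

Geometries from B3LYP-D3(BJ)/def2-SVP; on them electronic energies in the gas phase, barriers from the reactant at its lowest located minimum. -1.3 kcal/mol: by so much this step's barrier moves from B3LYP/def2-SVP, 6.2 kcal/mol, to B3LYP-D3(BJ)/def2-SVP, 4.9 kcal/mol. The moves of 127 steps computed alike in its class have the median -1.5 kcal/mol; between -2.2 kcal/mol and -0.2 kcal/mol fall eight of ten moves: this step lies inside that span. The barrier at B3LYP-D3(BJ)/def2-SVP of a next step computed alike is estimated by its barrier at B3LYP/def2-SVP with the class's median added, give or take 1.3 kcal/mol: the sum lay that near in eight of ten or more of the steps counted. With no median added, this step's two barriers, 6.2 kcal/mol and 4.9 kcal/mol, are 1.3 kcal/mol apart; the class's median added gives a sum of 4.7 kcal/mol, 0.2 kcal/mol away: within the allowance. This step is itself among the 127 steps counted.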